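I start at the reactant end, with every bond still as drawn. The molecule is `C[O:1][CH2:7][N:4](N)[OH:2]`. I read it atom by atom. A methyl group sits on O1. O1 is bonded to the methylene carbon C7. C7 is bonded to N4. N4 carries an amino group and the hydroxyl oxygen O2.

Now the product, `C[O:1][N:4](N)[CH2:7][OH:2]`. Here O1, still with its methyl group, is bonded to N4. O2, still with its hydrogen, is bonded to C7. The link between C7 and N4 is there on both sides. The two oxygen groups have swapped places across it.

I list the changes. N4-O1 forms. C7-O2 forms. N4-O2 breaks. C7-O1 breaks. That makes two bonds formed and two bonds broken. The reacting atoms are O1, C7, N4 and O2, and at the transition state they form a ring of four atoms.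

I write down what is open. Where on the path does the transition state lie? How high is it? Do the four bonds change together or one after the other? I answer nothing yet. I walk the path.

Two conventions before any number. On energies, unless something else is named, an energy here is an electronic energy at B3LYP-D3(BJ)/def2-SVP in the gas phase, and a barrier is counted from the minimum at the reactant end of the path. On bonding, bond orders are Wiberg bond orders in the IAO basis.

I go to the top of the path and look at all four contacts of the ring, the two to N4 and the two to C7. In the calculation, at 42% of the stretch of the path in which the bonds change the electronic energy at B3LYP-D3(BJ)/def2-SVP in the gas phase is 59.4 kcal/mol above the minimum at the reactant end of the path, with N4-O1 at 2.20 Å (bond order 0.20), C7-O2 at 1.82 Å (0.45), N4-O2 at 2.09 Å (0.25), C7-O1 at 1.82 Å (0.44). As for the place of the saddle point, the transition state lies at 42% of the stretch of the path in which the bonds change.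

How high is it, then? The path itself has a 59.4 kcal/mol barrier in electronic energy above the minimum at the reactant end of the path at B3LYP-D3(BJ)/def2-SVP in the gas phase. A single-point energy on the same geometries yields a 64.0 kcal/mol barrier in electronic energy above the minimum at the reactant end of the path at ωB97M-V/def2-TZVP//B3LYP-D3(BJ)/def2-SVP in the gas phase.

Next I move on toward the product end. What I want to see there is each oxygen with its new partner and with its old one. Which contacts still carry bond order, and where does the energy stand? The computed path answers: at 75% of the stretch of the path in which the bonds change the electronic energy at B3LYP-D3(BJ)/def2-SVP in the gas phase is 22.1 kcal/mol above the minimum at the reactant end of the path, with N4-O1 at 1.98 Å (bond order 0.53), C7-O2 at 1.40 Å (0.97), N4-O2 at 2.29 Å (0.05), C7-O1 at 2.25 Å (0.04).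

One question remains, the sequence. I take the two bonds at nitrogen, the one to the hydroxyl oxygen and the one to the methoxy oxygen. Do they change together? The calculation finds that along the path N4-O2 changes before N4-O1.

Then the two bonds of the methoxy oxygen, the old one to carbon and the new one to nitrogen. For this pair, along the path N4-O1 lags behind C7-O1.

That leaves the two new bonds against each other, and along the path N4-O1 lags behind C7-O2.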